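On seeing `COC(=O)Oc1cccc([C:5]#[N+:7][S-:1])c1.Br[C:8]#[CH:4]>>COC(=O)Oc1cccc(-[c:5]2[n:7][s:1][cH:4][c:8]2Br)c1`, the forecaster pictured a linear dipole adding across a carbon-carbon triple bond to close a five-membered ring. As drawn, from left to right, this step is a 1,3-dipolar cycloaddition of a nitrile sulfide to an alkyne. Partner A is `COC(=O)Oc1cccc([C:5]#[N+:7][S-:1])c1`, which bears S1, C5 and N7, and partner B is `[CH:4]#[C:8]Br`, which bears C4 and C8. In partner A, C5 is joined to N7 by a triple bond and carries the benzene ring, and N7 is joined to S1; the drawing puts a formal positive charge on N7 and a formal negative charge on S1. The benzene ring also bears a carbonate ester at the meta position to C5. In partner B, a triple bond joins C8, which bears the bromine, to C4, which bears the hydrogen. The new bonds are C5-C8 and S1-C4, so the two ends of partner A add to the two ends of partner B. The drawn product holds a five-membered ring of three carbons, one nitrogen and one sulfur. The benzene ring stays on C5, the bromine on C8 and the hydrogen on C4.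

The forecaster judged that a nitrile sulfide would be a reactive dipole with no large stabilization to give up. It assumed that a terminal alkyne would leave the triple bond open to approach, and it inferred that both features should keep the intrinsic barrier down. The forecaster reasoned that a barrier counted from the complex of the two partners would already have paid the entropy cost of bringing them together. The forecaster expected an early saddle point. It pictured long forming bonds and only slightly bent partners, and it reasoned that the bulk of the energy of ring closure would be released afterwards. The forecaster expected C5-C8 to be the shorter of the two forming distances at the saddle point. It reasoned that S1-C4 would stand farther apart because bonds to sulfur would be long and sulfur would be a large, soft atom.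

What does the path look like? The path has a single stage. The optimised structure has C5-C8 at 2.40 Å at the transition state. The forecast of 2.25 Å for C5-C8 was 0.15 Å too short, which counts as a hit. Turning to the sulfur end, the calculation places S1-C4 at 2.67 Å. For this distance, the forecast of 2.45 Å for S1-C4 was 0.22 Å too short. The finished ring has C5-C8 at 1.45 Å at the product end of the path and S1-C4 at 1.72 Å.

How far have the bonds come at the saddle point? By bond order is meant the Wiberg bond order in the IAO basis, by charge the IAO charge, at B3LYP-D3(BJ)/def2-SVP. The two forming bonds show a bond order of 0.20 for C5-C8 at the transition state and a bond order of 0.25 for S1-C4. In the same structure, the two multiple bonds of the partners show a bond order of 2.20 for C5-N7 and a bond order of 2.59 for C8-C4. C5-C8 stands at 17% of its change in bond order, and S1-C4 stands at 20% of its change in bond order. On average the two forming bonds stand at 18% of their change in bond order. On the place of the saddle point along the path, the blind forecast that the transition state would be early holds: the saddle point is early. S1-C4 and C5-C8 are about equally far along at the transition state.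

Charge moves between the partners as well: partner A has given up 0.11 e of charge at the transition state, and partner B has taken up 0.11 e of charge at the transition state. At the sulfur atom, the calculation shows a charge of -0.10 e on S1 at the reactant end of the path, beside a charge of 0.05 e on S1 at the transition state.

Energies come next. The level is ωB97M-V/def2-TZVP//B3LYP-D3(BJ)/def2-SVP in the gas phase and the energies are given in free energy (low modes after Grimme, 1 atm), unless something else is named; a barrier is counted from the complex of the two partners. For the frontier orbitals, the gap from the HOMO of partner B to the LUMO of partner A at B3LYP-D3(BJ)/def2-SVP, 5.4 eV, is smaller than the gap from the HOMO of partner A to the LUMO of partner B at B3LYP-D3(BJ)/def2-SVP, 5.8 eV. The cost of reaching the saddle point can be split between the partners and their contact: the 11.7 kcal/mol of electronic energy to distort partner A, the 10.7 kcal/mol of electronic energy to distort partner B and the electronic interaction energy of -14.9 kcal/mol between them add up to the barrier of 7.5 kcal/mol in electronic energy above the separated molecules at B3LYP-D3(BJ)/def2-SVP in the gas phase. The step as a whole carries a reaction energy of -78.6 kcal/mol in free energy (low modes after Grimme, 1 atm) between the minima at the two ends of the path at ωB97M-V/def2-TZVP//B3LYP-D3(BJ)/def2-SVP in the gas phase. Last comes the height of the step itself, where the calculation gives a barrier of 18.3 kcal/mol in free energy (low modes after Grimme, 1 atm) above the complex of the two partners at ωB97M-V/def2-TZVP//B3LYP-D3(BJ)/def2-SVP in the gas phase. The blind forecast of 18.0 kcal/mol for the barrier in free energy (low modes after Grimme, 1 atm) above the complex of the two partners at ωB97M-V/def2-TZVP//B3LYP-D3(BJ)/def2-SVP in the gas phase was 0.3 kcal/mol too low, which counts as a hit.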